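Before asking anything of a calculation, look at what is drawn: `FC(F)(F)/[CH:7]=[CH:8]/[CH:1]=[CH2:2].O=C[C:3](F)=[CH2:6]>>O=C[C@:3]1(F)[C@H:7](C(F)(F)F)[CH:8]=[CH:1][CH2:2][CH2:6]1`. The trifluoromethyl group sits on C7, at one end of the diene chain, and C2 is the methylene end of that chain. On the other partner, C3 carries a fluorine and the formyl group, and C6 is a methylene end. Which bonds have to change? C2-C6 forms and C7-C3 forms. C1-C8 rises to a double bond, C2-C1 drops to a single bond, C8-C7 drops to a single bond and C6-C3 drops to a single bond.

The step drawn here, read from left to right, is a Diels-Alder reaction.

What could be expected from those groups alone? The forecaster reasoned that the trifluoromethyl group pulled electron density out of the diene. It reasoned that the aldehyde and the fluorine on C3 made the dienophile electron-poor too. The forecaster expected weakened polarisation between two such partners, and it expected a barrier above that of an unsubstituted diene with a simple unsaturated aldehyde. For the end of the path, the forecaster reasoned that two pi bonds became two sigma bonds. It expected a strong release of energy from that change in a six-membered ring. Fluorine on a saturated carbon should help mildly, and the quaternary centre beside the trifluoromethyl group should give a part of it back.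

Now, in what kind of energy is a barrier counted, and from where? The setting, unless another is named: electronic energy, ωB97M-V/def2-TZVP//B3LYP-D3(BJ)/def2-SVP, the gas phase, with a barrier measured from the separated molecules. The calculation gives a 17.9 kcal/mol barrier at ωB97M-V/def2-TZVP//B3LYP-D3(BJ)/def2-SVP in the gas phase, in electronic energy, above the separated molecules. The blind forecast of 23.5 kcal/mol for the barrier in electronic energy above the separated molecules at ωB97M-V/def2-TZVP//B3LYP-D3(BJ)/def2-SVP in the gas phase came out 5.6 kcal/mol too high.

Is that bare figure the whole question? What do the vibrations contribute even at rest? Next comes a 19.7 kcal/mol barrier at ωB97M-V/def2-TZVP//B3LYP-D3(BJ)/def2-SVP in the gas phase, in electronic energy with zero-point energy, above the separated molecules. The enthalpy of activation is the difference in enthalpy between the saddle point and the separated molecules, with the thermal energy of motion and the pressure-volume term added to the electronic energy. For this saddle point that is a 19.0 kcal/mol barrier at ωB97M-V/def2-TZVP//B3LYP-D3(BJ)/def2-SVP in the gas phase, in enthalpy, above the separated molecules. What does free energy make of the same structures? It comes to a 33.1 kcal/mol barrier at ωB97M-V/def2-TZVP//B3LYP-D3(BJ)/def2-SVP in the gas phase, in free energy (harmonic, 1 atm), above the separated molecules. And if the low modes are handled differently? The answer is a 33.8 kcal/mol barrier at ωB97M-V/def2-TZVP//B3LYP-D3(BJ)/def2-SVP in the gas phase, in free energy (low modes after Grimme, 1 atm), above the separated molecules. The standard state remains to be chosen, and here the step has a 31.2 kcal/mol barrier at ωB97M-V/def2-TZVP//B3LYP-D3(BJ)/def2-SVP in the gas phase, in free energy (harmonic, 1 M), above the separated molecules and a 32.0 kcal/mol barrier at ωB97M-V/def2-TZVP//B3LYP-D3(BJ)/def2-SVP in the gas phase, in free energy (low modes after Grimme, 1 M), above the separated molecules.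

What if the structures stay and the method is exchanged? One set of structures, the saddle point and the minima on both sides as optimised at B3LYP-D3(BJ)/def2-SVP, gives a barrier in electronic energy above the separated molecules in the gas phase of 9.4 kcal/mol at B3LYP-D3(BJ)/def2-SVP, 7.7 kcal/mol at PBE0-D3(BJ)/def2-SVP, 11.6 kcal/mol at PBE0-D3(BJ)/def2-TZVP, 13.7 kcal/mol at ωB97X-D/def2-SVP and 17.9 kcal/mol at ωB97M-V/def2-TZVP. Set against the level of the geometries, going from B3LYP-D3(BJ)/def2-SVP to PBE0-D3(BJ)/def2-SVP//B3LYP-D3(BJ)/def2-SVP, in electronic energy in the gas phase, lowers the barrier, counted from the separated molecules, by 1.7 kcal/mol. Likewise, going from B3LYP-D3(BJ)/def2-SVP to PBE0-D3(BJ)/def2-TZVP//B3LYP-D3(BJ)/def2-SVP, in electronic energy in the gas phase, raises the barrier, counted from the separated molecules, by 2.2 kcal/mol. Finally, going from B3LYP-D3(BJ)/def2-SVP to ωB97X-D/def2-SVP//B3LYP-D3(BJ)/def2-SVP, in electronic energy in the gas phase, raises the barrier, counted from the separated molecules, by 4.3 kcal/mol.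

Where does the step lead? The step shows a reaction energy of -45.8 kcal/mol at ωB97M-V/def2-TZVP//B3LYP-D3(BJ)/def2-SVP in the gas phase, in electronic energy, between the separate, relaxed molecules of the two sides. The blind forecast of -37.0 kcal/mol for the reaction energy in electronic energy between the separate, relaxed molecules of the two sides at ωB97M-V/def2-TZVP//B3LYP-D3(BJ)/def2-SVP in the gas phase came out 8.8 kcal/mol too high. The path shows a reaction energy of -40.7 kcal/mol at ωB97M-V/def2-TZVP//B3LYP-D3(BJ)/def2-SVP in the gas phase, in electronic energy, between the minima at the two ends of the path. The same path has a reaction energy of -36.6 kcal/mol at B3LYP-D3(BJ)/def2-SVP in the gas phase, in electronic energy, between the minima at the two ends of the path.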